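`c1csc([C:9]#[N+:3][O-:6])c1.CCS(=O)(=O)[C:8]#[N:7]`

The ring in which the bonds change has five atoms: C9, N3 and O6 come from one molecule, C8 and N7 from the other. The reaction as drawn is `c1csc([C:9]#[N+:3][O-:6])c1.CCS(=O)(=O)[C:8]#[N:7]>>CCS(=O)(=O)[c:8]1[o:6][n:3][c:9](-c2cccs2)[n:7]1`. As drawn, from left to right, this step is a 1,3-dipolar cycloaddition of a nitrile oxide to a cyano group.

In the nitrile oxide, C9 carries a thiophene ring through the ring carbon next to sulfur and is joined by a triple bond to N3, which bears a formal positive charge. O6, bound to N3, bears the formal negative charge. C9 and O6 thus stand on either side of N3. In the cyano compound, C8 is joined by a triple bond to N7 and carries an ethylsulfonyl group through sulfur. In the product, C9 is bonded to N7 and O6 to C8, so a ring closes that holds two carbons, two nitrogens and one oxygen, with the thiophene ring on C9 and the ethylsulfonyl group on C8. C9-N7 and O6-C8 are the two bonds that form. C9-N3 and N7-C8, both triple as drawn in the reactants, are ring bonds in the product.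

This discussion follows one path from the reactant end to the product end, and it gives positions on that path as shares of the stretch in which the bonds change. Bond orders are Wiberg bond orders in the IAO basis and charges are IAO charges. Unless something else is named, barriers are counted from the complex of the two partners and given in electronic energy, in the gas phase, at B3LYP-D3(BJ)/def2-SVP.

The pairs of atoms to watch are C9 with N7 and O6 with C8: the point at 4% of the stretch of the path in which the bonds change has an electronic energy at B3LYP-D3(BJ)/def2-SVP in the gas phase of 9.8 kcal/mol above the complex of the two partners, with 2.40 Å for C9-N7 (bond order 0.07), 2.48 Å for O6-C8 (0.07).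

Where does the transition state lie? The transition state lies at 35% of the stretch of the path in which the bonds change. How high does the path stand at that point? The climb comes to a barrier of 15.4 kcal/mol at B3LYP-D3(BJ)/def2-SVP in the gas phase, in electronic energy, above the complex of the two partners. Beside it stands a barrier of 17.4 kcal/mol at ωB97M-V/def2-TZVP//B3LYP-D3(BJ)/def2-SVP in the gas phase, in electronic energy, above the complex of the two partners. How far have the two forming bonds come there? The two forming bonds have made 23% of their change in bond order at the transition state, on average: by that measure (under 40% early, over 60% late) it is early; where it lies on the way, in per cent of the stretch, is another measure.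

Along the path the bonds change in one stage. Then the same pairs of atoms, C9 with N7 and O6 with C8, come up again: the point at 75% of the stretch of the path in which the bonds change has an electronic energy at B3LYP-D3(BJ)/def2-SVP in the gas phase of 9.4 kcal/mol below the complex of the two partners, with 1.58 Å for C9-N7 (bond order 0.93), 1.77 Å for O6-C8 (0.71). The point at 75% of that stretch is not the path's end: its energy stands 37.3 kcal/mol above the minimum at the product end of the path. The step has a -46.7 kcal/mol reaction energy at B3LYP-D3(BJ)/def2-SVP in the gas phase, in electronic energy, between the minima at the two ends of the path.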